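I start with the drawing. `C[Si](C)(C)O[C@@:6]1(C)[CH:8]=[CH:1][C:9]1=O` is a four-membered carbon ring. C6 carries a methyl group and a trimethylsilyloxy group. C9 is the ring carbonyl carbon, bonded directly to C6. C8 and C1 are the two ring carbons joined by the double bond, and each bears one hydrogen. C8 is attached to C6, and C1 is attached to C9. The bond between C6 and C9 is the one I watch.

Now I write down the two open-chain products. The E-alkene path ends at `C/[C:6](=[CH:8]\[CH:1]=[C:9]=O)O[Si](C)(C)C`. The Z-alkene path ends at `C/[C:6](=[CH:8]/[CH:1]=[C:9]=O)O[Si](C)(C)C`. I compare each with the ring, atom by atom. C9-C6 breaks, and the ring is gone. C8-C6 rises to a double bond. C1-C8 drops to a single bond. C9-C1 rises to a double bond. C6 keeps its methyl and its trimethylsilyloxy group. C9 keeps its oxygen. C8 and C1 keep their hydrogens.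

Both paths share these bond changes. What separates them is the name of the alkene across C6 and C8: E-alkene on one path, Z-alkene on the other. That leaves me three questions. How far has C9-C6 come at each transition state? How high is each barrier above the shared reactant? Where do the two paths differ?

I take the breaking bond, and for its progress, bond orders are Wiberg bond orders in the IAO basis, at B3LYP-D3(BJ)/def2-SVP. I go to the E-alkene path. There, C9-C6 stands at 58% of its change in bond order at the E-alkene transition state. Now I go to the Z-alkene path. Here, C9-C6 stands at 58% of its change in bond order at the Z-alkene transition state. As for the place of each saddle point along its path, the transition state is central in both paths.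

Now I need the heights, and I fix the convention for them: energies are given in electronic energy at ωB97M-V/def2-TZVP//B3LYP-D3(BJ)/def2-SVP in the gas phase, unless something else is named, and a barrier is counted from the reactant at its lowest located minimum. With `C[C@]1(O[Si](C)(C)C)C=CC1=O` as the common start, going from the Z-alkene path to the E-alkene path lowers the barrier in electronic energy above the reactant at its lowest located minimum at ωB97M-V/def2-TZVP//B3LYP-D3(BJ)/def2-SVP in the gas phase by 9.2 kcal/mol, from 37.0 kcal/mol to 27.8 kcal/mol. I commit to the verdict: the E-alkene path is favoured over the Z-alkene path, of the paths computed.

Next I set the two transition states side by side, and I return to the one bond that breaks. The share of its change in bond order that C9-C6 has made at the Z-alkene transition state, 58%, and that at the E-alkene transition state, 58%, are about the same.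

Then I turn to the two products, each measured against the ring. The reaction energy in electronic energy between the reactant and the product, each at its lowest located minimum at ωB97M-V/def2-TZVP//B3LYP-D3(BJ)/def2-SVP in the gas phase on the E-alkene path, -3.0 kcal/mol, is higher than that on the Z-alkene path, -7.0 kcal/mol.

One question remains. How does the gap look at the level that supplied the geometries? The barrier in electronic energy above the reactant at its lowest located minimum at B3LYP-D3(BJ)/def2-SVP in the gas phase on the Z-alkene path, 32.9 kcal/mol, is higher than that on the E-alkene path, 24.2 kcal/mol.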